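`[RhH:1]<-1(<-[CH:3](C[C@H]2[C@H](Sc3ccccc3)C(O[C@@H]2CCO)=O)=[CH2:5]1)(<-[C-]#[O+])(<-[C-]#[O+])<-[P:4](C)(c1ccccc1)C`

Next to the metal Rh1 sit the hydride H1 and the side-on alkene C3-C5, whose inner carbon C3 carries a methylene link to a five-membered lactone ring bearing a phenylthio group and a hydroxyethyl chain: `[RhH:1]<-1(<-[CH:3](C[C@H]2[C@H](Sc3ccccc3)C(O[C@@H]2CCO)=O)=[CH2:5]1)(<-[C-]#[O+])(<-[C-]#[O+])<-[P:4](C)(c1ccccc1)C>>[Rh:1](<-[C-]#[O+])(<-[P:4](C)(C)c1ccccc1)([C@H:3](C[C@@H]1[C@H](OC([C@H]1Sc1ccccc1)=O)CCO)[CH3:5])<-[C-]#[O+]`. The ligands on Rh1 at the start include dimethylphenylphosphine and two carbon monoxide ligands. What happens here is a hydride shift from rhodium to the end carbon of a bound alkene. By the drawing, C5-H1 forms, and Rh1-H1 and Rh1-C5 break. The origin of both geometries and energies is a neural network potential named OrbMol v2.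

Given the kind of step, the drawing and a short note on the start, and no number, the forecaster took the start for a saturated hydride with the alkene lying in the equatorial plane of the metal, its carbon-carbon axis out of line with Rh1-H1. It reasoned that the alkene had to turn about its bond to the metal, at some energy cost, until C5 came near H1, and it counted that turn as part of the climb. It judged that the carbonyls drew electron density from rhodium and left the hydride mobile, while the donating phosphine supported the metal. It saw easy delivery to the open end carbon C5, but rhodium had to stay on C3 with its heavy lactone-bearing chain beside the phosphine, and it added that penalty to the saddle of this branched path. For the product it pictured a roughly square-planar alkyl with a reduced electron count, perhaps helped by a weak contact from a neighbouring carbon-hydrogen bond, and it weighed the strong new carbon-hydrogen bond against the lost electrons and the crowding, which left the step about thermoneutral and slightly downhill. With that even balance, and with the hydrogen migrating while the metal still held it, it placed the saddle early to central, with Rh1-H1 only slightly stretched and the forming bond from C5 to H1 still long.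

The calculation follows the same step. The alkene starts turned across the bond from Rh1 to H1 and must line up on the way. OrbMol v2 approximates ωB97M-V/def2-TZVPD; a small network taught at that level on similar steps corrected the electronic energies. Forms with the ligands rearranged were not computed. The scale is gas-phase electronic energy, from the starting minimum. The hydrogen transfer passes through a saddle point 15.8 kcal/mol above the start. One starting conformer underlies the barrier. The guess of 12.5 kcal/mol for the barrier lay 3.3 kcal/mol too low. The second minimum sits 6.0 kcal/mol below the first, and the alkyl faces a return barrier of 21.8 kcal/mol. On the end minus the start the forecaster named -1.5 kcal/mol, which is 4.5 kcal/mol too high. Zero-point energy is left out of the electronic energies, and a hydrogen moves in this step. In the alkyl, Rh1 holds C3 with the lactone side chain attached, the carbonyls and the phosphine remain on the metal, and C5 ends as a methyl group. At the top C3-C5 measures 1.42 Å; it is 1.39 Å at the outset and 1.53 Å at the finish, and at the top Rh1-C3 reads 2.15 Å. The angle C3-Rh1-H1 measures 78° at the top, and the angle Rh1-H1-C5 is 89° at the top. Rh1-P4 goes from 2.35 Å at the outset to 2.30 Å at the top, and Rh1-C5 is 2.26 Å at the top. Rh1-H1 moves from 1.56 Å at the outset to 1.62 Å at the top. On Rh1-H1 in the transition structure the forecaster offered 1.63 Å, which is 0.01 Å too long. C5-H1 goes from 1.61 Å at the top to 1.09 Å at the finish. On C5-H1 at the transition state the forecaster said 1.70 Å, which is 0.09 Å too long.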